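`CC/[CH:6]=[N+:5](/C)[O-:2].C[C:3](C=O)=[CH2:9]>>CC[C@@H:6]1[N:5](C)[O:2][C@@:3](C)(C=O)[CH2:9]1`

`C=C/[CH:6]=[N+:5](/C)[O-:2].C[C:3](C=O)=[CH2:9]>>C=C[C@@H:6]1[N:5](C)[O:2][C@@:3](C)(C=O)[CH2:9]1`

Taken from left to right as drawn, each of the two reactions is a 1,3-dipolar cycloaddition of a nitrone to an alkene.

The ethyl member and the vinyl member share one alkene on the left-hand side: its C3 carries a methyl group and a formyl group, and its C9 is a methylene end, joined to C3 by a double bond. Each member pairs this alkene with a nitrone, in which C6 is double-bonded to N5, N5 bears a methyl group and a formal positive charge, and O2, bonded to N5, bears a formal negative charge. The right-hand side of each reaction holds a single molecule, built on a five-membered ring of C6, N5, O2, C3 and C9. Two bonds are new on that side, C6-C9 and O2-C3. C6-N5 drops to a single bond, C9-C3 drops to a single bond, and the formal charges on N5 and O2 are gone. The one group that is changed sits on C6, an atom whose bonds change: an ethyl group in the ethyl member, a vinyl group in the vinyl member. On the left-hand side this group stands on the carbon end of the C6-N5 double bond; on the right-hand side it stands on the ring carbon C6, bonded to N5 and C9.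

Lower means more negative or less positive, and a lower member is named only where the two differ by more than 1.0 kcal/mol; what is compared throughout is the electronic reaction energy in the gas phase; for both members the reaction energy is taken between the separate, relaxed molecules of the two sides, right-hand side less left-hand side; reactants and products keep the structures optimised at B3LYP-D3(BJ)/def2-SVP, at whichever level their energy is computed.

At B3LYP/def2-SVP the reaction energy of the ethyl member is -18.1 kcal/mol and that of the vinyl member -13.4 kcal/mol: the ethyl member is lower in reaction energy by 4.7 kcal/mol.

Taken at B3LYP-D3(BJ)/def2-SVP, the reaction energy is -26.1 kcal/mol in the ethyl member's case and -20.3 kcal/mol in the vinyl member's; the ethyl member's reaction energy is the lower of the two, by 5.8 kcal/mol.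

On paper, the vinyl member's reaction forwards and the ethyl member's backwards add up to an exchange, whose energy is the vinyl member's reaction energy less the ethyl member's.

The step from B3LYP/def2-SVP to B3LYP-D3(BJ)/def2-SVP changes the reaction energy of the ethyl member by -8.0 kcal/mol and that of the vinyl member by -6.9 kcal/mol; the difference between the two changes by 1.1 kcal/mol, from +4.7 kcal/mol to +5.8 kcal/mol.

Within the class (542 counted pairs from 654 reactions), signs aside, the median is 7.2 kcal/mol for a reaction energy's shift and 0.6 kcal/mol for a difference's change, and 1.2 kcal/mol bounds the change in eight pairs out of ten; 382 pairs can be ranked at B3LYP/def2-SVP, and at B3LYP-D3(BJ)/def2-SVP the ranking is unchanged in 344, reversed in 2 and lost, as too close, in 36; this pair was itself counted for the class.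

On a further pair from this class, take the difference as it stands at B3LYP/def2-SVP and use that value at B3LYP-D3(BJ)/def2-SVP: eight pairs out of ten stay within 1.2 kcal/mol; in 344 of the 382 ranked pairs the lower member stays the same; one reaction energy alone shifts by 7.2 kcal/mol in the median, at least double the 0.6 kcal/mol of a difference; the counts compare one setting with the other and give no verdict on either level.

In this pair the difference changes by 1.1 kcal/mol, within the rule's 1.2 kcal/mol; the ranking is the same both times: the ethyl member lies lower at B3LYP/def2-SVP and at B3LYP-D3(BJ)/def2-SVP.

How often such an estimate holds was counted on some computed cases of the class; for further cases it may hold less often.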